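Question: what does "the barrier" mean for the substitution `CC[S-:5].CC(C)(C)[CH2:2][Br:4]>>CC[S:5][CH2:2]C(C)(C)C.[Br-:4]`, and from which starting point is it counted?

Two bonds change in this step. S5-C2 forms and C2-Br4 breaks. S5 is the sulfur of `CC[S-]` and carries the formal negative charge. C2 is the methylene carbon of `CC(C)(C)[CH2:2][Br:4]`; it is bonded to Br4 on one side and to a quaternary carbon with three methyl groups on the other. In the products the charge stands on `[Br-]`, and `CCSCC(C)(C)C` is neutral. Everything happens in a single step, through one saddle point.

One saddle point, however, allows several correct numbers. How high does it lie? From where is the height counted? What do other levels give on the same geometries?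

A convention has to come before any energy: unless something else is named, an energy here is an electronic energy at ωB97M-V/def2-TZVP on geometries from B3LYP-D3(BJ)/ma-def2-SVP (with p functions on hydrogen) in a conductor-like polarizable continuum model of acetonitrile, and a barrier is counted from the separated molecules; the geometries were optimised in that medium too. On that convention the calculation finds a 14.7 kcal/mol barrier in electronic energy above the separated molecules at ωB97M-V/def2-TZVP//B3LYP-D3(BJ)/ma-def2-SVP (with p functions on hydrogen) in a conductor-like polarizable continuum model of acetonitrile.

Now the starting point of the count. The anion and the bromide are two partners. From which other zero can the height be taken? The same saddle point also shows an 18.3 kcal/mol barrier in electronic energy above the complex of the two partners at ωB97M-V/def2-TZVP//B3LYP-D3(BJ)/ma-def2-SVP (with p functions on hydrogen) in a conductor-like polarizable continuum model of acetonitrile. How far apart do the two zeros lie at the level of the geometries themselves? There, counted from the complex of the two partners the barrier in electronic energy at B3LYP-D3(BJ)/ma-def2-SVP (with p functions on hydrogen) in a conductor-like polarizable continuum model of acetonitrile is 3.0 kcal/mol higher than counted from the separated molecules. One caution: in a basis of this size each partner borrows the other's basis functions once the two are close, which lowers the complex and the transition state by a few kcal/mol against the separated molecules (basis-set superposition).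

Finally the level of theory. The structures stay as they are and only the energy evaluated on them changes. Set side by side, the barrier in electronic energy above the separated molecules in a conductor-like polarizable continuum model of acetonitrile, always with the saddle point and the minima on both sides as optimised at B3LYP-D3(BJ)/ma-def2-SVP (with p functions on hydrogen), comes to 10.4 kcal/mol at B3LYP-D3(BJ)/ma-def2-SVP (with p functions on hydrogen), 8.9 kcal/mol at B3LYP-D3(BJ)/def2-TZVP, 14.6 kcal/mol at M06-2X/def2-TZVP and 14.7 kcal/mol at ωB97M-V/def2-TZVP.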